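`O=C/[CH:5]=[CH:9]/COC/[CH:3]=[CH:4]/[CH:1]=[CH2:2]`

Two new bonds have to be made here, C2-C5 and C3-C9. In the chain `O=C/[CH:5]=[CH:9]/COC/[CH:3]=[CH:4]/[CH:1]=[CH2:2]` the four carbons C2, C1, C4 and C3 carry two double bonds next to each other, and C5 and C9 share the double bond beside the aldehyde group. An ether bridge ties C3 to C9, so both reacting parts sit in one molecule. In the same step C2-C1 drops to a single bond, C4-C3 drops to a single bond and C5-C9 drops to a single bond, while C1-C4 rises to a double bond. The product `O=C[C@@H]1CC=C[C@@H]2COC[C@@H]12` holds a six-membered carbon ring joined to a five-membered ring with the oxygen in it. The saddle point found for this has the shape labelled trans, with the aldehyde group turned s-trans to the C5-C9 double bond.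

How high is the climb, and how does the answer depend on the way it is quoted? One convention comes before any number: unless something else is named, an energy here is an electronic energy at ωB97M-V/def2-TZVP on geometries from B3LYP-D3(BJ)/def2-SVP in the gas phase, and a barrier is counted from the reactant at its lowest located minimum. Quoted that way, the calculation gives a barrier in electronic energy above the reactant at its lowest located minimum at ωB97M-V/def2-TZVP//B3LYP-D3(BJ)/def2-SVP in the gas phase that comes to 24.1 kcal/mol.

From where is that counted? The chain can settle into various shapes, and the one that the path itself runs back to is a starting point of its own. Counted from there, the same saddle point has a barrier in electronic energy above the minimum at the reactant end of the path at ωB97M-V/def2-TZVP//B3LYP-D3(BJ)/def2-SVP in the gas phase that comes to 18.9 kcal/mol.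

What happens when the kind of energy is changed, step by step? With the vibrations at rest included, going from electronic energy to electronic energy with zero-point energy at B3LYP-D3(BJ)/def2-SVP in the gas phase moves the barrier, counted from the reactant at its lowest located minimum, by 1.0 kcal/mol, which counts as about the same. Next, going from electronic energy to enthalpy at B3LYP-D3(BJ)/def2-SVP in the gas phase moves the barrier, counted from the reactant at its lowest located minimum, by 0.4 kcal/mol, which counts as about the same. The free energy is the quantity that a rate goes by, and here going from electronic energy to free energy (harmonic, 1 atm) at B3LYP-D3(BJ)/def2-SVP in the gas phase raises the barrier, counted from the reactant at its lowest located minimum, by 4.1 kcal/mol. That puts the plain harmonic figure at a barrier in free energy (harmonic, 1 atm) above the reactant at its lowest located minimum at ωB97M-V/def2-TZVP//B3LYP-D3(BJ)/def2-SVP in the gas phase that comes to 28.1 kcal/mol. The softest vibrations can be handled in a gentler manner, and then going from electronic energy to free energy (low modes after Grimme, 1 atm) at B3LYP-D3(BJ)/def2-SVP in the gas phase raises the barrier, counted from the reactant at its lowest located minimum, by 3.1 kcal/mol.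

One setting remains. The standard state of a free energy for dissolved species is a fixed reference concentration of one mole per litre for every species, in place of the reference pressure used for a gas. With that setting and the gentler handling of the soft vibrations, the computed result is a barrier in free energy (low modes after Grimme, 1 M) above the reactant at its lowest located minimum at ωB97M-V/def2-TZVP//B3LYP-D3(BJ)/def2-SVP in the gas phase that comes to 27.1 kcal/mol.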